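The question is what barrier the reaction `C[CH:2]1[CH2:10][CH:3]1[NH2:4].O=[C:8]=[NH:1]>>[H]/[N:4]=[CH:3]/[C:2](C)=[CH2:10].O=[CH:8][NH2:1]` has at each of three levels of theory, with the saddle point and the minima on both sides optimised at only one of them.

As drawn, C2 belongs to a three-membered carbon ring and carries the methyl group and H2. C3, its neighbour in the ring, carries the amino group, whose nitrogen N4 holds H4. C10 is the methylene carbon of the ring, joined to both C2 and C3. In the second molecule C8 stands between the oxygen and N1, with a double bond to each, and N1 carries one hydrogen. Comparing the two sides of the reaction, C2-H2 breaks and N4-H4 breaks, while C8-H2 forms and N1-H4 forms. C3-C10 breaks as well, so the three-membered ring opens. C2-C10 rises to a double bond, C3-N4 rises to a double bond, and N1-C8 drops to a single bond. All of this happens in the same step, and at the saddle point the reacting atoms form a ring of eight atoms.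

The level of the optimisation is B3LYP-D3(BJ)/def2-SVP, in the gas phase; B3LYP/def2-SVP and M06-2X/def2-TZVP are single points on those geometries. What does each of these two levels do to the barrier, and how high does the barrier then stand? What do the two sides of the reaction come to at each level?

For the energies, barriers are counted from the separated molecules; unless something else is named they are given in electronic energy, in the gas phase, at B3LYP-D3(BJ)/def2-SVP. In the calculation, going from B3LYP-D3(BJ)/def2-SVP to B3LYP/def2-SVP//B3LYP-D3(BJ)/def2-SVP, in electronic energy in the gas phase, raises the barrier, counted from the separated molecules, by 5.2 kcal/mol. On those same structures, going from B3LYP-D3(BJ)/def2-SVP to M06-2X/def2-TZVP//B3LYP-D3(BJ)/def2-SVP, in electronic energy in the gas phase, raises the barrier, counted from the separated molecules, by 15.7 kcal/mol.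

Now the barriers themselves. As computed, with the saddle point and the minima on both sides kept as optimised at B3LYP-D3(BJ)/def2-SVP, the barrier in electronic energy above the separated molecules in the gas phase comes to 52.7 kcal/mol at B3LYP-D3(BJ)/def2-SVP, 57.9 kcal/mol at B3LYP/def2-SVP and 68.4 kcal/mol at M06-2X/def2-TZVP.

There remains the balance between the two sides. The calculation arrives at a reaction energy of -4.9 kcal/mol in electronic energy between the separate, relaxed molecules of the two sides at B3LYP-D3(BJ)/def2-SVP in the gas phase. Next stands a reaction energy of -4.6 kcal/mol in electronic energy between the separate, relaxed molecules of the two sides at B3LYP/def2-SVP//B3LYP-D3(BJ)/def2-SVP in the gas phase. The remaining single point yields a reaction energy of 0.1 kcal/mol in electronic energy between the separate, relaxed molecules of the two sides at M06-2X/def2-TZVP//B3LYP-D3(BJ)/def2-SVP in the gas phase.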